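The forecaster thought first of a six-atom loop. In `[CH2:7]=[CH:6][C@H:4]([O:3][C:1](=[CH2:8])OC)C(=O)C(F)(F)F` the atoms C8, C1, O3, C4, C6 and C7 follow one another along a chain, and the product `CO[C:1](=[O:3])[CH2:8][CH2:7]/[CH:6]=[CH:4]\C(=O)C(F)(F)F` joins the two ends of that chain while the link in the middle is given up. As drawn, C8-C7 forms and O3-C4 breaks. C1-O3 rises to a double bond and C4-C6 rises to a double bond. C8-C1 drops to a single bond and C6-C7 drops to a single bond. C1 carries a methoxy group, and C4 carries the trifluoroacetyl group.

How high should the barrier be? The forecaster reasoned that the methoxy group on C1 would push electron density toward O3 and would loosen the bond from O3 to C4. It reasoned that the trifluoroacetyl group on C4 would steady the negative character expected on the allyl part as that bond stretches. The forecaster argued that both effects should ease the step, but that the boat arrangement would cost something against a chair. A middling barrier was expected from this balance.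

What should the transition state look like? The forecaster pictured the oxygen-carbon bond as stretched beyond its resting length, and it pictured the new carbon-carbon bond as still long. The forecaster judged that the step would stand about midway, and its guess for the position of the transition state was central.

Now the optimised saddle point. The reacting atoms form a ring of six atoms in a boat shape, with the trifluoroacetyl carbonyl group s-cis to the developing C4-C6 double bond, and the structure has a single imaginary frequency of 423i cm-1. The first distance to ask about is that of the closing ends of the chain: the geometry has C8-C7 measuring 2.76 Å at the transition state, against C8-C7 measuring 1.55 Å at the product end of the path. On this distance, the blind forecast of 2.30 Å for C8-C7 at the transition state was 0.46 Å too short.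

The second distance belongs to the bond that is given up. It starts as O3-C4 measuring 1.43 Å at the reactant end of the path, and the saddle point shows O3-C4 measuring 1.85 Å at the transition state. The forecast of 2.02 Å for O3-C4 was 0.17 Å too long.

Which of the two stretches carries the motion over the top? In the vibration, O3-C4 makes up 83% of the stretching of the two forming and breaking bonds in the imaginary mode, and C8-C7 makes up 17% of the stretching of the two forming and breaking bonds in the imaginary mode.

How far have the bonds come? A word on the quantities: charges are IAO charges and bond orders are Wiberg bond orders in the IAO basis, at B3LYP-D3(BJ)/def2-SVP. By this count O3-C4 has covered 47% of the way to its product bond order at the transition state, while C8-C7 has covered 16% of the way to its product bond order. The four bonds that change their order stand as follows: C1-O3 with a bond order of 1.26 and C4-C6 with a bond order of 1.24; then C8-C1 with a bond order of 1.55 and C6-C7 with a bond order of 1.69. Over the pair that forms and breaks, the two forming and breaking bonds have made 32% of their change in bond order on average. As to where the saddle point lies on the way, the blind forecast that the transition state would be central does not hold: the saddle point is early.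

Do the charges move along the way? On the oxygen the analysis has a charge of -0.37 e on O3 at the reactant end of the path and a charge of -0.43 e on O3 at the transition state. The carbon it leaves has a charge of 0.04 e on C4 at the reactant end of the path and a charge of -0.04 e on C4 at the transition state.

What remains is the energy. For everything that comes next, the level is ωB97M-V/def2-TZVP//B3LYP-D3(BJ)/def2-SVP in the gas phase and the energies are given in electronic energy, unless something else is named; a barrier is counted from the reactant at its lowest located minimum. The two sides of the step are separated by a reaction energy of -41.9 kcal/mol in electronic energy between the separate, relaxed molecules of the two sides at ωB97M-V/def2-TZVP//B3LYP-D3(BJ)/def2-SVP in the gas phase. The climb to the boat saddle point comes out as a barrier of 26.1 kcal/mol in electronic energy above the reactant at its lowest located minimum at ωB97M-V/def2-TZVP//B3LYP-D3(BJ)/def2-SVP in the gas phase. For this height, the blind forecast of 26.0 kcal/mol for the barrier in electronic energy above the reactant at its lowest located minimum at ωB97M-V/def2-TZVP//B3LYP-D3(BJ)/def2-SVP in the gas phase was 0.1 kcal/mol too low, which counts as a hit.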